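Notes on a double exchange between two carbons. The forecaster saw only the structures, the bonds that change, the level and the medium; it saw no number of the calculation. The step as drawn: `[H]/N=[C:5](/C[C:3](=O)[NH:6]C)[CH2:7]O>>[H]/N=[C:5](/C[C:3](=O)[CH2:7]O)[NH:6]C`. Reading the drawing: a methylene links C5 and C3. In the reactant C5 carries the imine nitrogen and the hydroxymethyl carbon C7, while C3 carries the carbonyl oxygen and the methylamino nitrogen N6. In the product C7 and N6 have traded places. C7-C5 and N6-C3 break, and C7-C3 and N6-C5 form. The reacting atoms C5, C7, C3 and N6 make a ring of four atoms at the transition state.

The forecaster pictured a compact bicyclic cage, with the four-atom ring bridged by the central methylene. It reasoned that the bridge would pin C5 and C3 close together and keep the ring from relaxing. It also reasoned that this exchange would have no stabilising cyclic pathway, and it expected a barrier well above those of ordinary pericyclic steps. The forecaster judged that an amide and an imine on one side and an amidine and a ketone on the other would lie close in energy, and it concluded that the transition state should sit roughly midway along the path. The forecaster argued that the migrating nitrogen should bridge more readily than the migrating carbon. It expected both breaking bonds to be clearly stretched at the transition state, with N6-C3 the shorter of the two.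

Now the calculation. Energies are given in electronic energy at ωB97M-V/def2-TZVP//B3LYP-D3(BJ)/def2-SVP in the gas phase, unless something else is named, and a barrier is counted from the minimum at the reactant end of the path. How high is the saddle point? The barrier in electronic energy above the minimum at the reactant end of the path in the gas phase, always with the saddle point and the minima on both sides as optimised at B3LYP-D3(BJ)/def2-SVP, comes to 94.5 kcal/mol at B3LYP-D3(BJ)/def2-SVP, 97.8 kcal/mol at M06-2X/def2-TZVP and 97.9 kcal/mol at ωB97M-V/def2-TZVP. The blind forecast of 78.0 kcal/mol for the barrier in electronic energy above the minimum at the reactant end of the path at ωB97M-V/def2-TZVP//B3LYP-D3(BJ)/def2-SVP in the gas phase lies 19.9 kcal/mol under the calculated value. The step as a whole carries a 1.9 kcal/mol reaction energy in electronic energy between the minima at the two ends of the path at ωB97M-V/def2-TZVP//B3LYP-D3(BJ)/def2-SVP in the gas phase.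

Next, the geometry, one bond at a time. The carbon-carbon bond that goes starts from C7-C5 at 1.52 Å at the reactant end of the path and the optimised structure has C7-C5 at 2.15 Å at the transition state. The forecast of 2.05 Å for C7-C5 is 0.10 Å shorter than the calculated value and counts as a hit. The carbon-nitrogen bond that goes starts from N6-C3 at 1.36 Å at the reactant end of the path and the saddle point has N6-C3 at 1.65 Å at the transition state. The forecast of 1.95 Å for N6-C3 is 0.30 Å longer than the calculated value. The two new bonds stand at C7-C3 at 2.35 Å and N6-C5 at 1.52 Å. For comparison, the path ends with C7-C3 at 1.53 Å at the product end of the path and N6-C5 at 1.36 Å.

The bond orders are of Wiberg's kind, in the IAO basis and the charges are IAO charges, at B3LYP-D3(BJ)/def2-SVP. What do the two bonds on their way out look like at the saddle point? The calculation has a C7-C5 bond order of 0.33 at the transition state and an N6-C3 bond order of 0.66. For the two new bonds, the bond order of N6-C5 at the transition state, 0.83, is larger than that of C7-C3, 0.23. The two atoms that move are worth a look as well. The carbon shows a charge of -0.07 e on C7 at the reactant end of the path and a charge of -0.21 e on C7 at the transition state. The nitrogen shows a charge of -0.32 e on N6 at the reactant end of the path and a charge of -0.18 e on N6 at the transition state.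

How far has each bond come? C7-C3 stands at 24% of its change in bond order, and N6-C5 stands at 68% of its change in bond order. On the other side, C7-C5 stands at 66% of its change in bond order, and N6-C3 stands at 47% of its change in bond order. Along the path C7-C3 lags behind N6-C5. The path runs in one stage, with a synchronicity of 0.79 at the transition state. The four forming and breaking bonds have made 51% of their change in bond order on average at the transition state. As for where the saddle point sits, the blind forecast that the transition state would be central holds: this is a central transition state.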